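The tert-butyl member: `CC(C)(C)[N+:2]([B-:7](Cl)(Cl)[CH2:6][CH:1]=[CH2:8])=[CH2:3]>>CC(C)(C)[N:2]([B:7](Cl)Cl)[CH2:3][CH2:8][CH:1]=[CH2:6]`

The methyl member: `C[N+:2]([B-:7](Cl)(Cl)[CH2:6][CH:1]=[CH2:8])=[CH2:3]>>C[N:2]([B:7](Cl)Cl)[CH2:3][CH2:8][CH:1]=[CH2:6]`

As drawn, from left to right, either reaction is a transfer of the allyl group from boron to the imine carbon within the adduct of an allylborane with an imine, over a ring of six, giving an aminoborane.

What stays the same in both reactions is the working part of the molecule. Each starting adduct is neutral overall: the imine nitrogen N2 carries a formal plus charge and is double-bonded to the methylene carbon C3, and it is also bonded to boron B7, which carries a formal minus charge. B7 holds two chlorines and the allyl group, attached through its methylene carbon C6, with C1 in the middle and the terminal methylene carbon C8 at the far end. In both reactions C8-C3 forms and C6-B7 breaks. C1-C6 rises to a double bond, while C8-C1 and N2-C3 each drop to a single bond. The ring runs through B7, N2, C3, C8, C1 and C6, and it is a chair at the transition state of each member.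

The one change is the group on N2: tert-butyl in the tert-butyl member, methyl in the methyl member. N2 keeps its neighbours throughout, and it stands next to C3, where the new bond forms, and next to B7, where the old one breaks.

Each product is an uncharged aminoborane. N2 carries its group, the boron with two chlorines, and a butenyl chain attached through C3, with the double bond at the chain end between C1 and C6.

The barriers are given at B3LYP-D3(BJ)/def2-SVP, in the gas phase, all of them; the two barriers have the same kind of zero: the reactant at its lowest located minimum; the geometries come from B3LYP-D3(BJ)/def2-SVP for both kinds of energy, the harmonic frequencies from the same level; a gap is called only where it is larger than 1.0 kcal/mol; 298.15 K and 1 atm, ideal gas, are the conditions of the free energies.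

In electronic energy the calculation gives 7.9 kcal/mol for the tert-butyl member and 6.4 kcal/mol for the methyl member: the two lie 1.5 kcal/mol apart, and the methyl member has the lower barrier.

For the tert-butyl member the barrier in free energy is 9.7 kcal/mol, for the methyl member it is 8.0 kcal/mol; the gap is 1.7 kcal/mol, and the lower barrier is the methyl member's.

The barriers move by +1.8 kcal/mol for the tert-butyl member and by +1.6 kcal/mol for the methyl member between electronic energy and free energy; the methyl member's barrier less the tert-butyl member's makes a gap of -1.5 kcal/mol before the change and of -1.7 kcal/mol after, a move of 0.2 kcal/mol.

Taking the counted pairs of the class together, 101 pairs of 97 reactions, by size, the median move is 1.6 kcal/mol for a barrier and 0.3 kcal/mol for a gap, and eight gaps of ten move by 0.7 kcal/mol or less; of the 71 pairs whose gap is called in electronic energy, the order in free energy is the same in 64, the reverse in none and too close to call in 7; this pair is among those counted.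

Should a further pair of this class come up, the estimate of the gap in free energy is the gap in electronic energy, to within 0.7 kcal/mol in eight cases of ten; a barrier by itself moves by 1.6 kcal/mol in the median, at least twice as far as a gap (0.3 kcal/mol); these numbers leave aside how near the harmonic treatment comes to the truth.

With 0.2 kcal/mol, the move of this pair's gap lies within the allowance of 0.7 kcal/mol; and the order stands: the lower barrier is the methyl member's in electronic energy and in free energy.

How often such an estimate holds was counted on some computed cases of the class; for further cases it may hold less often.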